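`C[CH:4]=[N+:7]=[N-:8].FC(F)(F)[C:5]#[N:1]>>C[C@H:4]1[N:7]=[N:8][N:1]=[C:5]1C(F)(F)F`

`C[CH:4]=[N+:7]=[N-:8].COC[C:5]#[N:1]>>COC[C:5]1=[N:1][N:8]=[N:7][C@H:4]1C`

The two reactions drawn here belong to one class: read from left to right, each is a 1,3-dipolar cycloaddition of a diazo compound to a cyano group.

One change separates the two reactions: the group on C5 of the nitrile partner, a carbon with three fluorines in the trifluoromethyl member, a methylene carrying a methoxy oxygen in the methoxymethyl member. The other partner in both is diazoethane. Its C4 carries a methyl group and one hydrogen and is double-bonded to N7, which bears the positive formal charge; N7 is double-bonded to the terminal N8, which bears the negative one. The nitrile reacts at its cyano group, C5 triple-bonded to N1. Two bonds form, C4-C5 and N8-N1, and no bond is drawn as breaking. C4-N7 drops to a single bond, and C5-N1 drops to a double bond. The varied group sits directly on C5, an atom that gains a bond: C5 is one end of the new C4-C5 bond. Each product is a five-membered ring of C4, N7, N8, N1 and C5, with three nitrogens in a row and two carbons. C4 is a drawn stereocentre bearing methyl and hydrogen, and the varied group stays on C5, now double-bonded to N1.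

The kind of energy and the level stay the same throughout: electronic energy, at B3LYP-D3(BJ)/def2-SVP; no lower barrier is named where the two lie within 1.0 kcal/mol; the energies in both media rest on the geometries optimised in the gas phase; either member's barrier starts from the separated molecules. The trifluoromethyl member comes to a barrier of 4.7 kcal/mol in the gas phase, the methoxymethyl member to one of 11.6 kcal/mol; the trifluoromethyl member's is the lower by 6.9 kcal/mol. In a conductor-like polarizable continuum model of acetonitrile one finds a barrier of 2.2 kcal/mol for the trifluoromethyl member and of 11.2 kcal/mol for the methoxymethyl member; the trifluoromethyl member's is the lower by 9.0 kcal/mol. The barriers move by -2.5 kcal/mol for the trifluoromethyl member and by -0.4 kcal/mol for the methoxymethyl member between the gas phase and the conductor-like model of acetonitrile: the gap (the methoxymethyl member's barrier less the trifluoromethyl member's) goes from +6.9 kcal/mol to +9.0 kcal/mol and so moves by 2.1 kcal/mol. Taking the counted pairs of the class together, 32 pairs of 31 reactions, a barrier's move has a median size of 0.9 kcal/mol, a gap's move one of 1.0 kcal/mol, and eight of ten gaps move by no more than 2.3 kcal/mol; of the 23 pairs whose gap is called in the gas phase, the order in the conductor-like model of acetonitrile is the same in 20, the reverse in none and too close to call in 3; this pair is among those counted. Should a further pair of this class come up, the gap in the conductor-like model of acetonitrile is estimated as the gap in the gas phase, plus or minus 2.3 kcal/mol in eight cases of ten; the barriers themselves move no further in this class: 0.9 kcal/mol in the median against 1.0 kcal/mol; the 2.3 kcal/mol comes from the spread of the gaps' moves and says nothing of the error of the continuum model. For this pair the gap's move is 2.1 kcal/mol: within the 2.3 kcal/mol that covers eight cases of ten; the order of the two holds, with the trifluoromethyl member the lower in the gas phase as in the conductor-like model of acetonitrile.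

How often such an estimate holds was counted on some computed cases of the class; for further cases it may hold less often.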